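`C/[CH:1]=[C:8](\O)C[C:2](N)=[O:7]`

What becomes of C2-C8, C1-O7, C8-C1 and C2-O7 in `C/[CH:1]=[C:8](\O)C[C:2](N)=[O:7]>>C[CH:1]1[O:7][C:2]2(N)C[C:8]21O`, and what barrier does this step have? The steps of one class all share one pattern of changing bonds between the same elements; in this step a carbon-carbon bond forms, a carbon-oxygen bond forms, a carbon-carbon double bond becomes a single bond and a carbon-oxygen double bond becomes a single bond; the members are steps that start from one molecule, taken from a public data set and computed anew. The class takes in which changing bonds share an atom and leaves out all else in a structure; in size the members go up to 9 non-hydrogen atoms. C2-C8 forms and C1-O7 forms as new bonds; C8-C1 drops to a single bond and C2-O7 drops to a single bond. The reactant is an open chain of five carbons that carries an enol and a primary amide. The enol double bond is C8-C1: C1 bears a methyl group and a hydrogen, and C8 bears the hydroxyl group. In the amide, C2 bears the amino group and is double-bonded to O7. One methylene carbon links C8 to C2. At the saddle point the reacting atoms C1, C8, C2 and O7 form a ring of four atoms. The product is bicyclic: a four-membered ring of C1, O7, C2 and C8 shares the new C2-C8 bond with a three-membered ring closed by the methylene carbon. O7 now links C1 and C2, which leaves C2 bearing both O7 and the amino group on one carbon, while C8 bears the hydroxyl group and is bonded to C1, C2 and the methylene carbon. Gas phase, electronic energies, barriers from the minimum at the reactant end of the path; the geometries come from B3LYP-D3(BJ)/def2-SVP. This step's barrier is 78.3 kcal/mol at B3LYP-D3(BJ)/def2-SVP and 77.7 kcal/mol at ωB97M-V/def2-TZVP: it moves by -0.6 kcal/mol. Over 118 steps of the class, computed alike, that change has a median of -2.7 kcal/mol; its middle eight tenths run from -4.7 kcal/mol to -1.2 kcal/mol: this step lies over the upper end of that span. The barrier at ωB97M-V/def2-TZVP of a next step computed alike is estimated by its barrier at B3LYP-D3(BJ)/def2-SVP with the class's median added, give or take 2.0 kcal/mol: it held in eight of ten or more of these steps. With nothing added this step's barriers at B3LYP-D3(BJ)/def2-SVP and at ωB97M-V/def2-TZVP lie 0.6 kcal/mol apart; once the median is added the distance is 2.1 kcal/mol (the sum: 75.6 kcal/mol): outside the allowance; for this one step adding the median widens the miss. This step is itself among the 118 steps counted.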